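`C[C:8](C)=[S+:3][O-:6].C[C:2]#[C:7]c1cccc(F)c1`

Take the two bonds that have to be made, C8-C2 and O6-C7, and find their atoms in the reaction as drawn: `C[C:8](C)=[S+:3][O-:6].C[C:2]#[C:7]c1cccc(F)c1>>C[C:8]1(C)[S:3][O:6][C:7](c2cccc(F)c2)=[C:2]1C`. The step drawn here, read from left to right, is a 1,3-dipolar cycloaddition of a sulfine (a thiocarbonyl oxide) to an alkyne. What do you have on the left? Two separate molecules. In the sulfine, C8 is joined by a double bond to S3; S3 carries a formal positive charge, and O6, the oxygen on S3, carries a formal negative charge. C8 bears two methyl groups. In the alkyne, a triple bond joins C2 and C7. What sits at its two ends? C2 bears a methyl group, and C7 bears a phenyl ring with a fluorine atom meta to the point of attachment. Now look at the right-hand side. You find one molecule there, and it contains a five-membered ring. Its ring atoms are C8, S3, O6, C7 and C2, in that order. Which bonds are new? C8-C2 joins the sulfine carbon to the methyl-bearing end of the alkyne, and O6-C7 joins the sulfine oxygen to the aryl-bearing end. Is anything gone? Two multiple bonds are: C8-S3 drops to a single bond, and C2-C7 drops to a double bond. What of the formal charges? As drawn, the product carries none, on S3 or on O6. C8 is now a saturated carbon.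

Geometries, harmonic frequencies and energies are all computed at B3LYP-D3(BJ)/def2-SVP in the gas phase; both reaction energies are differences between the separate, relaxed molecules of the two sides, product side less reactant side; the class is one in which two molecules become one; each species counts as an ideal gas at 1 atm, 298.15 K. This step's reaction energy: -54.5 kcal/mol in electronic energy, -34.8 kcal/mol in free energy; the correction is +19.7 kcal/mol. +16.7 kcal/mol is the entropy term by itself: two freely moving molecules have become one, which trades translation and rotation for vibration; beside the entropy term stands +3.0 kcal/mol of zero-point energy and thermal enthalpy. Across all classes, over 22,021 computed steps in which two molecules become one (none larger than 28 non-hydrogen atoms), the median of the corrections is +18.1 kcal/mol and four in five fall between +16.1 kcal/mol and +19.7 kcal/mol; where no class is known, add 18.1 kcal/mol to the electronic reaction energy and keep a margin of 2.0 kcal/mol. The margin is too narrow for some kinds of joining, though, whose correction is only about 15 kcal/mol. In this one class 679 steps are counted: median correction +17.8 kcal/mol, four fifths of them between +16.3 kcal/mol and +19.2 kcal/mol; the step told here stands over that range. The finer rule puts the reaction energy in free energy of a further step of the class at its electronic reaction energy plus 17.8 kcal/mol, margin 1.5 kcal/mol (how far that range reaches from its median); the two margins come from how far the corrections scatter; the error of the level itself is in neither. Here the rule by the count of molecules yields -36.4 kcal/mol and the calculation -34.8 kcal/mol: a gap of 1.6 kcal/mol, inside that rule's margin of 2.0 kcal/mol. With the class known, -54.5 kcal/mol plus 17.8 kcal/mol comes to -36.7 kcal/mol, which leaves 1.9 kcal/mol to the computed -34.8 kcal/mol, outside the class's margin of 1.5 kcal/mol; on this step the rule by the count of molecules is the closer of the two. A basis as small as def2-SVP describes oxidised sulfur poorly. With the geometries unchanged, a better level, ωB97M-V/def2-TZVP, gives this step an electronic reaction energy of -44.9 kcal/mol.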